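`CC(=O)c1ccc([C@H:4]2[CH2:1][CH:6]=[N:9]2)cc1`

A para-acetylphenyl ring sits on C4, and C4 also carries one hydrogen, in the step as drawn: `CC(=O)c1ccc([C@H:4]2[CH2:1][CH:6]=[N:9]2)cc1>>CC(=O)c1ccc(/[CH:4]=[N:9]\[CH:6]=[CH2:1])cc1`. As drawn, from left to right, this step is a four-electron ring opening of a 1-azetine.

The reactant is `CC(=O)c1ccc([C@H:4]2[CH2:1][CH:6]=[N:9]2)cc1`. Its ring has four atoms, three carbons and one nitrogen. Read round it: C4, C1, C6, N9, and back to C4. C4 is bonded to the aryl ring, to C1 and to N9, and it is the one stereocentre in the molecule as drawn. C1 is a methylene with two hydrogens and no substituent, sitting between C4 and C6. C6 holds one hydrogen and carries the ring's double bond, the one to N9. N9 has no hydrogen and no group of its own: its two neighbours are C6 and C4, both in the ring. The acetyl group and the benzene ring carry no labels, and none of their bonds is on the list of changes.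

Now the changes. C1-C4 breaks, and the ring opens there. C1-C6 rises to a double bond. N9-C4 rises to a double bond. C6-N9 drops to a single bond. Every hydrogen stays on its carbon.

The product `[CH2:1]=[CH:6]/[N:9]=[CH:4]\c1ccc(C(C)=O)cc1` is open-chain: C4 now bears the aryl ring, its hydrogen and the double bond to N9, and C1 is a terminal methylene on C6. As drawn, the aryl ring and the vinyl group stand on the same side of the N9-C4 double bond.

Barriers from the reactant at its lowest located minimum, in electronic energy, in the gas phase, on geometries optimised at B3LYP-D3(BJ)/def2-SVP. At B3LYP-D3(BJ)/def2-SVP this step's barrier is 34.1 kcal/mol, at B3LYP-D3(BJ)/def2-TZVP 32.7 kcal/mol: a move by -1.4 kcal/mol. Eight of ten of the 328 steps of its class computed alike show a move between -1.7 kcal/mol and -0.7 kcal/mol, with a median of -1.3 kcal/mol: this step lies inside that span. The barrier at B3LYP-D3(BJ)/def2-SVP with the class's median added came within 0.6 kcal/mol of the barrier at B3LYP-D3(BJ)/def2-TZVP in eight of ten or more of these steps: allow for as much on a next step of the class. On this step itself 34.1 kcal/mol with the median added gives 32.8 kcal/mol, 0.1 kcal/mol from the 32.7 kcal/mol at B3LYP-D3(BJ)/def2-TZVP: within that allowance.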